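The groups at the reacting atoms can be read from the drawn reaction, `CC(C)(c1c(F)c(F)c(F)c(F)c1F)[C:8]#[CH:1].C[S:7][OH:3]>>CC(C)(c1c(F)c(F)c(F)c(F)c1F)/[CH:8]=[CH:1]/[S@:7](C)=[O:3]`. The step drawn here, read from left to right, is a syn addition of a sulfenic acid to an alkyne over five centres, giving the vinyl sulfoxide. In the alkyne `[CH:1]#[C:8]C(C)(C)c1c(F)c(F)c(F)c(F)c1F`, the terminal carbon C1 bears one hydrogen and is triply bonded to C8. C8 bears no hydrogen, and its other neighbour is a quaternary carbon that holds two methyl groups and a pentafluorophenyl ring. That six-membered ring carries five fluorine atoms, one on every ring carbon except the one attached to the quaternary carbon. The partner `C[S:7][OH:3]` is methanesulfenic acid: its sulfur, S7, bears a methyl group and the oxygen O3, and O3 bears the hydrogen H3. Two bonds form and one breaks. C1-S7 forms between the terminal alkyne carbon and the sulfur. C8-H3 forms at the alkyne carbon that bears the quaternary carbon. O3-H3 breaks, which takes the hydrogen off the oxygen of the acid. The product `C[S@:7](=[O:3])/[CH:1]=[CH:8]/C(C)(C)c1c(F)c(F)c(F)c(F)c1F` has a C8-C1 double bond, with S7 on C1 and the former H3 on C8 cis to each other, and the quaternary carbon trans to S7. O3 is drawn doubly bonded to S7, a stereocentre shown in one configuration. The geometries come from B3LYP-D3(BJ)/def2-SVP; the barriers, electronic energies in the gas phase, count from the separated molecules. At M06-2X/def2-TZVP this step's barrier is 14.3 kcal/mol, at ωB97M-V/def2-TZVP 13.1 kcal/mol: a move by -1.2 kcal/mol. The median move among 338 steps of its class computed alike is -0.6 kcal/mol; between -1.1 kcal/mol and -0.3 kcal/mol fall eight of ten moves: this step lies under the lower end of that span. On a next step computed alike the M06-2X/def2-TZVP barrier and the class's median together estimate the barrier that ωB97M-V/def2-TZVP would give, allowance 0.5 kcal/mol: eight of ten or more of the counted steps lay inside. Left as it stands, this step's 14.3 kcal/mol at M06-2X/def2-TZVP lies 1.2 kcal/mol from its barrier at ωB97M-V/def2-TZVP; the class's median added gives a sum of 13.7 kcal/mol, 0.6 kcal/mol away: outside the allowance. This step is itself among the 338 steps counted.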